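Let us begin at the board with what the forecaster could see: the structures, the bonds that change, and what was being asked. It could see no number from the calculation. We write the reaction up: `c1(c(cc(c(c1)OC)S(=O)(=O)N[c:2]1[cH:8][n:3]ccc1)C)C.[CH3:7]>>c1(C)cc(c(cc1C)OC)S(N[C:2]1C=CC=[N:3][C@H:8]1[CH3:7])(=O)=O`. The step is an attack of a small carbon radical at a carbon of a six-membered aromatic ring. On the drawing, C7 is the carbon of the methyl radical, and C8-C7 forms. C8 lies in the ring between N3 and C2, and C2 carries the sulfonamide nitrogen. In the product, C8 carries C7 and a hydrogen, and C2-C8 and N3-C8 are drawn as single bonds.

We turn to the forecaster's reasoning. The forecaster reasoned that the unpaired electron would spread over the ring and rest mainly on C2, N3 and the carbon para to C8. It reasoned that the electronegative ring nitrogen should carry spin well. The forecaster thought that the lone pair of the sulfonamide nitrogen could offer some further stabilization, and it judged that the sulfonyl group would reduce that donation. The forecaster pictured the methyl radical as nearly neutral with slight nucleophilic character, and it expected some benefit from the lowered acceptor orbitals of the pyridine ring. The forecaster concluded that the ring nitrogen and the substituent should bring the barrier below that of addition to an unactivated aromatic ring. It expected a moderately exothermic step, and it reasoned that such a step should have a fairly early transition state. The forming bond should then be long.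

Now the calculation. For the energies, barriers count from the isolated molecules, in gas-phase electronic energy. The neural network potential OrbMol v2 supplied the structures and energies.

The computation shows a 7.1 kcal/mol barrier for this addition. The blind guess of 7.0 kcal/mol for the barrier proved 0.1 kcal/mol too low. Across the step we have a reaction energy of -20.2 kcal/mol, between the separate, relaxed molecules of both sides. The path began from a single initial conformer.

Now the bond lengths around C8. On the ring side we have C2-C8 measuring 1.39 Å at the path's reactant end, C2-C8 at 1.42 Å at the saddle and C2-C8 at 1.50 Å at the path's end. The bond to the ring nitrogen shows N3-C8 at 1.33 Å in the path's first minimum, N3-C8 at 1.35 Å in the transition structure and N3-C8 at 1.45 Å at the end of the path. That leaves the new bond on the board, with a C8-C7 distance of 1.54 Å at the path's end. We write beside it C8-C7 at 2.18 Å at the saddle point. The forecast of 2.30 Å for C8-C7 ended up 0.12 Å too long. The potential mimics ωB97M-V/def2-TZVPD. To agree with DFT on like steps, the energy of the separated reactants was raised by four tenths of a kcal/mol.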